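I start with the drawing. `CCc1ccc[c:6]([O:1][C:9](SC)=[S:8])c1>>CCc1ccc[c:6]([S:8][C:9](SC)=[O:1])c1` C6 is a ring carbon, and on the left it carries O1. The ethyl group stands on the same ring, meta to C6. O1 is bonded to C9, and C9 carries S8, drawn double, and a methylthio group. On the right the ring sits on S8, O1 is drawn double to C9, and the methylthio group stays on C9. C6-S8 forms. C6-O1 breaks. O1-C9 rises to a double bond. C9-S8 drops to a single bond. The step drawn here, read from left to right, is a 1,3 shift of an aryl group from oxygen to sulfur in O-aryl thiono compounds.

Two questions are open for me. What barrier does each level give for this one saddle point? And how far does each value stand from the one at the level of the geometry? The saddle point and the minima on both sides were optimised at B3LYP-D3(BJ)/def2-SVP. Every other level here is a single point on those structures. The level is B3LYP-D3(BJ)/def2-SVP in the gas phase, the energies are given in electronic energy and a barrier is counted from the reactant at its lowest located minimum, unless something else is named.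

I begin at the level of the geometry, where the step has a 40.7 kcal/mol barrier at B3LYP-D3(BJ)/def2-SVP in the gas phase, in electronic energy, above the reactant at its lowest located minimum. Next on my list stands a 39.7 kcal/mol barrier at B3LYP-D3(BJ)/6-31G(d)//B3LYP-D3(BJ)/def2-SVP in the gas phase, in electronic energy, above the reactant at its lowest located minimum. For the third level I write down a 45.7 kcal/mol barrier at M06-2X/6-31G(d)//B3LYP-D3(BJ)/def2-SVP in the gas phase, in electronic energy, above the reactant at its lowest located minimum. The fourth level brings a 44.9 kcal/mol barrier at ωB97X-D/def2-SVP//B3LYP-D3(BJ)/def2-SVP in the gas phase, in electronic energy, above the reactant at its lowest located minimum. I close the list with a 42.6 kcal/mol barrier at ωB97X-D/def2-TZVP//B3LYP-D3(BJ)/def2-SVP in the gas phase, in electronic energy, above the reactant at its lowest located minimum.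

Now the product end of the step, in the same order. I start with a reaction energy of -13.1 kcal/mol at B3LYP-D3(BJ)/def2-SVP in the gas phase, in electronic energy, between the reactant and the product, each at its lowest located minimum. Next I note a reaction energy of -12.8 kcal/mol at B3LYP-D3(BJ)/6-31G(d)//B3LYP-D3(BJ)/def2-SVP in the gas phase, in electronic energy, between the reactant and the product, each at its lowest located minimum. The third entry is a reaction energy of -11.1 kcal/mol at M06-2X/6-31G(d)//B3LYP-D3(BJ)/def2-SVP in the gas phase, in electronic energy, between the reactant and the product, each at its lowest located minimum. The fourth entry is a reaction energy of -12.9 kcal/mol at ωB97X-D/def2-SVP//B3LYP-D3(BJ)/def2-SVP in the gas phase, in electronic energy, between the reactant and the product, each at its lowest located minimum. The fifth entry is a reaction energy of -14.9 kcal/mol at ωB97X-D/def2-TZVP//B3LYP-D3(BJ)/def2-SVP in the gas phase, in electronic energy, between the reactant and the product, each at its lowest located minimum.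

Back to the barrier, and to my second question. I take the levels one at a time. For the second level, set against B3LYP-D3(BJ)/def2-SVP, B3LYP-D3(BJ)/6-31G(d)//B3LYP-D3(BJ)/def2-SVP moves the barrier, counted from the reactant at its lowest located minimum, by 1.0 kcal/mol: the two values count as about the same; both barriers are in electronic energy in the gas phase. For the third, set against B3LYP-D3(BJ)/def2-SVP, M06-2X/6-31G(d)//B3LYP-D3(BJ)/def2-SVP raises the barrier, counted from the reactant at its lowest located minimum, by 5.0 kcal/mol; both barriers are in electronic energy in the gas phase. For the fourth, set against B3LYP-D3(BJ)/def2-SVP, ωB97X-D/def2-SVP//B3LYP-D3(BJ)/def2-SVP raises the barrier, counted from the reactant at its lowest located minimum, by 4.2 kcal/mol; both barriers are in electronic energy in the gas phase. For the fifth, set against B3LYP-D3(BJ)/def2-SVP, ωB97X-D/def2-TZVP//B3LYP-D3(BJ)/def2-SVP raises the barrier, counted from the reactant at its lowest located minimum, by 1.9 kcal/mol; both barriers are in electronic energy in the gas phase.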